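Both sides of this step hold one and the same molecule, with every bond in place. Here it is: `Nc1nccc(n1)-c1[nH:2][c:6]([c:4](c1)C(NCc1ccccc1)=[O:8])-[c:3]1[cH:10]c(Cl)cc[c:9]1[CH3:7]` The moving part is the bond C3-C6, which joins the six-membered ring carrying the chlorine to the five-membered pyrrole ring. The motion is the passage of two linked aromatic rings through one plane. Next to the axis, C9 bears a methyl group, C10 bears a hydrogen, C4 bears an acyl carbon and N2 bears a hydrogen. Both energies and geometries rest on a neural network potential named OrbMol v2.

The forecaster read the ring on C6 as sitting between unequal neighbours, a small hydrogen on N2 and the bulky amide on C4, and set the remote chlorine aside as mainly electronic. The methyl and the amide each seemed to push the aryl ring out of the pyrrole plane, with only weak conjugation pulling back toward flatness, and the start was pictured as well twisted. The forecaster took the flat form with the methyl against the hydrogen on N2 and H10 against the amide as the easier path, with the wider exterior angles of the five-membered ring easing both contacts. The methyl hydrogens were judged to meet H2 in a moderate clash, relieved by splaying and methyl rotation, while a slight turn of the amide could soften the passage of H10, perhaps with a weak attraction to O8. Regained conjugation was thought to repay a little of the strain. The whole was likened to a singly ortho-methylated biaryl with a mild extra burden, and relaxation of the amide was counted on to keep the barrier from climbing further.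

Now to what the calculation found. In the flat form C9 lines up with N2, and C10 with C4. A second flat form, C9 beside C4, was left out. The angle between the two ring planes reads 2° at the top, against about 60° at the outset and about 60° at the finish. For the twist at the start the guess stood at 56°, about 4° too narrow. The torsion C9-C3-C6-C4 measures -177° at the top. The potential aims to copy ωB97M-V/def2-TZVPD. Two contacts mark the edges of the ring as it goes by. On the edge where C9 faces N2, the closest contact at the top is H7···H2 at 1.93 Å. Where C10 passes C4, H10···O8 closes to 2.14 Å at the top. The ring angles and the axis complete the picture. The angle C9-C3-C6 passes from 120° at the outset to 124° at the top and to 121° at the finish. C3-C6 is 1.48 Å at all three points.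

Then the energy. Barriers start from the starting minimum, in gas-phase electronic energy. The passage takes a climb of 4.9 kcal/mol to the saddle point. A single starting conformer stands behind the barrier. For the barrier the guess was 5.5 kcal/mol, 0.6 kcal/mol too high. End minus start is 0.0 kcal/mol, too little to call one the lower.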